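`C[C:4]1=[CH:6][CH2:2][S:9](=O)(=O)[CH2:3][CH:7]=[C:5]1c1ccc(F)cc1>>C/[C:4]([CH:6]=[CH2:2])=[C:5](\c1ccc(F)cc1)[CH:7]=[CH2:3].O=[S:9]=O`

`C[C:4]1=[CH:6][CH2:2][S:9](=O)(=O)[CH2:3][CH:7]=[C:5]1c1ccccn1>>C/[C:4]([CH:6]=[CH2:2])=[C:5](\c1ccccn1)[CH:7]=[CH2:3].O=[S:9]=O`

Taken from left to right as drawn, the one reaction is a cheletropic loss of sulfur dioxide from a 2,7-dihydrothiepine 1,1-dioxide to a hexa-1,3,5-triene whose middle double bond is cis along the chain and so is the other.

Same in both reactions: the left-hand side is one molecule, a seven-membered ring holding a sulfur with two oxygens on it, and the right-hand side is two molecules, an open chain of six carbons carrying two substituents, plus sulfur dioxide. Going round the ring by labels: C4, C6, C2, S9, C3, C7, C5, back to C4. C4 carries the methyl group. The chain on the right reads C2, C6, C4, C5, C7, C3, with C2 and C3 as its methylene ends.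

Bonds, told once for both: C2-S9 and C3-S9 are gone on the right, so two bonds break and S9 leaves with its two oxygens. C2-C6, C4-C5 and C7-C3 each rise to a double bond. C6-C4 and C5-C7 each drop to a single bond.

The group on C5 is the one thing that differs. The 4-fluorophenyl member has a benzene ring there with fluorine on the carbon opposite the point of attachment; the 2-pyridyl member has a six-membered ring with its nitrogen right beside the attachment carbon. On both sides of each reaction, that group stands directly on an atom whose bonds change: C5 belongs to both C4-C5 and C5-C7. On the left, C7 and C3 lie between C5 and S9 along the shorter way round the ring. On the right, C5 is an inner carbon of the chain, with C7 next to it and C3 one atom beyond.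

The four reaction energies are electronic energies, computed at B3LYP-D3(BJ)/def2-SVP; either member's reaction energy is a difference between the separate, relaxed molecules of the two sides: right-hand side less left-hand side; the four numbers rest on the structures optimised in the gas phase; which member has the lower, that is the more negative, reaction energy is said only for differences above 1.0 kcal/mol.

The reaction energies in the gas phase are 16.6 kcal/mol (the 4-fluorophenyl member) and 18.4 kcal/mol (the 2-pyridyl member): the 4-fluorophenyl member is lower in reaction energy by 1.8 kcal/mol.

For the reaction energy in a conductor-like polarizable continuum model of acetonitrile the calculation returns 20.0 kcal/mol for the 4-fluorophenyl member and 20.8 kcal/mol for the 2-pyridyl member: a difference of 0.8 kcal/mol, too close to call.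

On paper, the 2-pyridyl member's reaction forwards and the 4-fluorophenyl member's backwards add up to an exchange, whose energy is the 2-pyridyl member's reaction energy less the 4-fluorophenyl member's.

Putting the conductor-like model of acetonitrile in place of the gas phase shifts the 4-fluorophenyl member's reaction energy by +3.4 kcal/mol and the 2-pyridyl member's by +2.4 kcal/mol; the difference reads +1.8 kcal/mol in the gas phase and +0.8 kcal/mol in the conductor-like model of acetonitrile and so changes by 1.0 kcal/mol.

Within the class (128 counted pairs from 92 reactions), a pair's difference changes by a median of 0.4 kcal/mol, against 3.0 kcal/mol for a reaction energy alone, both as sizes; in eight pairs out of ten the change is 0.7 kcal/mol or less; for the 82 pairs that can be ranked in the gas phase, the ranking in the conductor-like model of acetonitrile is the same in 70, reversed in none and too close to call in 12; that count includes this pair.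

For one more pair from the class, estimate the difference in the conductor-like model of acetonitrile by the one in the gas phase; eight times out of ten the two lie within 0.7 kcal/mol; the ranking is kept in 70 of 82 ranked pairs; the 0.4 kcal/mol of a difference compares with 3.0 kcal/mol for a reaction energy on its own: at least double; agreement between the two settings is counted; the accuracy of the continuum model is a separate matter.

Carried over unchanged, this pair's difference would be off by 1.0 kcal/mol, outside the 0.7 kcal/mol allowed; the ranking that can be given in the gas phase, with the 4-fluorophenyl member lower, is too close to call in the conductor-like model of acetonitrile.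

How often such an estimate holds was counted on some computed cases of the class; for further cases it may hold less often.

B3LYP-D3(BJ)/def2-SVP puts the gas-phase reaction energies too low: on the same geometries ωB97M-V/def2-TZVP gives +24.1 kcal/mol for the 4-fluorophenyl member and +25.6 kcal/mol for the 2-pyridyl member.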